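The forecaster in this case could see the structures, the bonds that change, the level and the medium. It could see no number of the calculation: no energy, no length and no bond order. The step as drawn is `CO[B:4](OC)[CH2:5][C:9]#[C:1]c1cccnc1.[CH2:6]=[O:8]>>CO[B:4](OC)[O:8][CH2:6][C:1](c1cccnc1)=[C:9]=[CH2:5]`. The step drawn here, read from left to right, is a propargylboration of an aldehyde, in which the far end of the triple bond takes the carbonyl carbon over a ring of six. Partner A is `CO[B:4]([CH2:5][C:9]#[C:1]c1cccnc1)OC`, which bears C1, B4, C5 and C9, and partner B is `[CH2:6]=[O:8]`, which bears C6 and O8.

In partner A, B4 carries two methoxy groups and the methylene carbon C5. C5 is joined to C9, and the triple bond between C9 and C1 ends at C1, which carries the pyridine ring. Read from the drawing, C1-C6 and B4-O8 form and C5-B4 breaks. The reacting atoms B4, C5, C9, C1, C6 and O8 make up a ring of six, and in the product C1, C9 and C5 form a chain of two cumulated double bonds, while O8-C6 has dropped from a double to a single bond.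

From the structures the forecaster reasoned that C1 would be the nucleophilic carbon and would attack C6. It expected O8 to coordinate to boron and the bond changes to be coupled around the ring. It reasoned that the two methoxy groups should temper the Lewis acidity of boron and raise the barrier somewhat. It expected formaldehyde, an aldehyde with no substituents, to lower the barrier again. The forecaster judged that a propargyl unit would have to rehybridize more strongly than an allyl unit, and that the barrier should lie somewhat above those of the simplest allyl transfers. For the geometry, the forecaster expected the new C1-C6 bond to be still long at the transition state. It expected C5-B4 to be stretched only modestly from its normal length. The forecaster concluded that the transition state would be central, since bond making and bond breaking should both be partly advanced and balanced across the ring.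

The calculation locates a saddle point with a single imaginary frequency of 161i cm-1. Of the stretching of the three forming and breaking bonds in the imaginary mode, C1-C6 makes up 83%, and of the stretching of the three forming and breaking bonds in the imaginary mode, C5-B4 makes up 11%. The motion along this mode leads toward the new carbon-carbon bond, which ends up with C1-C6 measuring 1.52 Å at the product end of the path; the optimised saddle point has C1-C6 measuring 2.35 Å at the transition state. The forecast of 2.20 Å for C1-C6 was 0.15 Å too short, which counts as a hit. For the boron-carbon bond, the reactant structure has C5-B4 measuring 1.60 Å at the reactant end of the path, and the saddle point has C5-B4 measuring 1.77 Å at the transition state. The forecast of 1.72 Å for C5-B4 was 0.05 Å too short, which counts as a hit. The new boron-oxygen bond appears with B4-O8 measuring 1.55 Å and then B4-O8 measuring 1.37 Å at the product end of the path.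

Lengths alone give only part of the description of this structure. By bond order is meant the Wiberg bond order in the IAO basis, by charge the IAO charge, at B3LYP-D3(BJ)/def2-SVP. The saddle point carries a bond order of 0.22 for C1-C6 at the transition state, a bond order of 0.68 for B4-O8 and a bond order of 0.65 for C5-B4. The remaining bonds of the ring show a bond order of 1.24 for C9-C5, a bond order of 2.43 for C1-C9 and a bond order of 1.50 for O8-C6. Set against the two ends of the path, C1-C6 stands at 22% of its change in bond order, B4-O8 stands at 62% of its change in bond order and C5-B4 stands at 29% of its change in bond order. The three forming and breaking bonds have made 37% of their change in bond order on average. At the transition state, B4-O8 is further along than C1-C6, and at the transition state, B4-O8 is further along than C5-B4. The three bonds change with a synchronicity of 0.68 at the transition state. The blind forecast that the transition state would be central does not hold: this is an early transition state.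

What happens to the charge between the two partners at this point? Partner B has given up 0.13 e of charge at the transition state, and partner A has taken up 0.13 e of charge at the transition state. On the carbonyl group, O8 carries a charge of -0.36 e on O8 at the reactant end of the path and then a charge of -0.28 e on O8 at the transition state. Its neighbour C6 carries a charge of 0.16 e on C6 at the reactant end of the path and then a charge of 0.10 e on C6 at the transition state.

Energies come next. The level is ωB97M-V/def2-TZVP//B3LYP-D3(BJ)/def2-SVP in the gas phase and the energies are given in electronic energy, unless something else is named; a barrier is counted from the separated molecules. What does it cost to bring each partner into its shape at the saddle point? The electronic distortion energy of partner B at B3LYP-D3(BJ)/def2-SVP in the gas phase, 5.4 kcal/mol, is smaller than that of partner A, 43.1 kcal/mol. Opposite this cost stands an electronic interaction energy of -47.7 kcal/mol between the two distorted partners at the transition state at B3LYP-D3(BJ)/def2-SVP in the gas phase. The step as a whole comes with a reaction energy of -46.7 kcal/mol in electronic energy between the separate, relaxed molecules of the two sides at ωB97M-V/def2-TZVP//B3LYP-D3(BJ)/def2-SVP in the gas phase. For the height of the saddle point, a second treatment of the energies yields a 3.7 kcal/mol barrier in electronic energy above the separated molecules at M06-2X/def2-TZVP//B3LYP-D3(BJ)/def2-SVP in the gas phase. The value on which this discussion rests is a 5.5 kcal/mol barrier in electronic energy above the separated molecules at ωB97M-V/def2-TZVP//B3LYP-D3(BJ)/def2-SVP in the gas phase. The blind forecast of 14.0 kcal/mol for the barrier in electronic energy above the separated molecules at ωB97M-V/def2-TZVP//B3LYP-D3(BJ)/def2-SVP in the gas phase was 8.5 kcal/mol too high.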